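`CC(C)(C)[CH:5]=[N+:1]=[N-:4].CC(=O)[C:2]#[CH:7]`

Let us begin with the ring of five atoms that the reacting atoms form at the saddle point of this step: C5, N1, N4, C2 and C7, in that order around it. Here is the reaction that brings those atoms into contact: `CC(C)(C)[CH:5]=[N+:1]=[N-:4].CC(=O)[C:2]#[CH:7]>>CC(=O)[C:2]1=[CH:7][C@@H:5](C(C)(C)C)[N:1]=[N:4]1`. The step drawn here, read from left to right, is a 1,3-dipolar cycloaddition of a diazo compound to an alkyne.

What do you have on the left of the arrow? One molecule is the diazo compound `CC(C)(C)[CH:5]=[N+:1]=[N-:4]`. Its chain of three reacting atoms runs from C5 through N1 to N4, with a formal positive charge on N1 and a formal negative charge on N4. C5 carries one hydrogen and a tert-butyl group. Neither nitrogen carries a substituent. The other molecule is the alkyne `[CH:7]#[C:2]C(C)=O`, a ketone with a triple bond between C2 and C7. C2 carries an acetyl group: its carbonyl carbon is bonded directly to C2 and bears a methyl group and the carbonyl oxygen. C7 carries one hydrogen.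

Which atoms meet? Two bonds form. C5-C7 is one new bond: the carbon of the diazo compound joins the hydrogen-bearing end of the alkyne. N4-C2 is the other new bond: the outer nitrogen joins the alkyne carbon that carries the acetyl group. Does a bond break? None does as drawn. C5-N1 drops to a single bond. C7-C2, a triple bond on the left, is a double bond on the right. Between N1 and N4 the drawing shows a double bond on both sides of the arrow.

And the product? In `CC(=O)[C:2]1=[CH:7][C@@H:5](C(C)(C)C)[N:1]=[N:4]1` a ring runs through C2, C7, C5, N1 and N4, and no formal charges remain. The acetyl group remains on C2, and the hydrogen remains on C7. C5 now bears four different groups: a hydrogen, the tert-butyl group, N1 and C7. The drawing gives that centre a defined configuration.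

A path was followed from the saddle point down to both ends. How far along it have the two new bonds come at the saddle point?

A bond's progress is the share made of its change in Wiberg bond order from end to end of the path; the energies, electronic, in the gas phase, at B3LYP-D3(BJ)/def2-SVP, count from the complex of the two partners. 11.7 kcal/mol is the barrier, -53.2 kcal/mol the reaction energy. At the saddle point C5-C7 measures 2.16 Å (bond order 0.35) and N4-C2 measures 2.56 Å (bond order 0.16). There the two forming bonds have come 24% of their way on the mean; in its class, 233 steps computed alike, the median is 27% and eight of ten lie between 23% and 30%: this step lies at the lower edge of that span, within a point of its end. Halved at the median of their reaction energies, -44.0 kcal/mol, these steps show a median of 25% at the saddle points of the more downhill half and of 28% in the other half: in this class the bonds have come less far at the saddle points of the more downhill steps; this step is of the more downhill half. Three classes computed alike, in the order of their median reaction energies, each with that median and with the median of how far the bonds have come at its saddle points: this step's class, 233 steps: -44.0 kcal/mol, 27%; a [2+2] cycloaddition of a ketene with a carbonyl compound to a beta-lactone, 342 steps: -30.7 kcal/mol, 34%; a 1,5-electrocyclisation of a vinyldiazo compound to a 3H-pyrazole, 58 steps: -2.4 kcal/mol, 41%. In this step's class the bonds have come within 4 points of the class's median in eight of ten or more of the steps: so much to allow for on a next step of the class; less far the more downhill that next step is. At the more reliable ωB97M-V/def2-TZVP the median reaction energy for the 1,5-electrocyclisation of a vinyldiazo compound to a 3H-pyrazole would be about -9 kcal/mol in place of -2.4 kcal/mol.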